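Notes to self, starting with what sits on the reacting atoms as drawn: `C/[N:2]=[CH:6]/[CH:8]=[CH:1]\[O:4][C:5](=O)c1cccnc1>>C[N:2](/[CH:6]=[CH:8]\[CH:1]=[O:4])[C:5](=O)c1cccnc1`. The step drawn here, read from left to right, is a 1,5-shift of an acyl group from oxygen to nitrogen.

The reactant is an enol ester with an imine at the other end of its chain. N2 bears a methyl group and is double-bonded to C6. C6, C8 and C1 each carry one hydrogen, and C8 is double-bonded to C1. O4 sits between C1 and the acyl carbon C5. C5 carries the carbonyl oxygen and a pyridine ring, joined through a ring carbon meta to the ring nitrogen. The chain from N2 through C6, C8 and C1 to O4 links the atom that takes the acyl group to the atom that gives it up.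

O4-C5 breaks and N2-C5 forms. Along the chain, C6-C8 rises to a double bond, C1-O4 rises to a double bond, N2-C6 drops to a single bond and C8-C1 drops to a single bond. The product is a tertiary amide: N2 now bears the methyl group, C5 and C6, and C1 is an aldehyde carbon with O4 as its carbonyl oxygen.

Barriers from the reactant at its lowest located minimum, in electronic energy, in the gas phase, on geometries optimised at B3LYP-D3(BJ)/def2-SVP. At B3LYP/def2-SVP this step's barrier is 17.1 kcal/mol, at B3LYP-D3(BJ)/def2-SVP 12.5 kcal/mol: a move by -4.6 kcal/mol. The class's own record, 146 steps computed alike: a median move of -3.3 kcal/mol, eight of ten from -4.8 kcal/mol to -0.8 kcal/mol: this step lies inside that span. The barrier at B3LYP-D3(BJ)/def2-SVP of a next step computed alike is estimated by its barrier at B3LYP/def2-SVP with the class's median added, give or take 2.5 kcal/mol: it held in eight of ten or more of these steps. With nothing added this step's barriers at B3LYP/def2-SVP and at B3LYP-D3(BJ)/def2-SVP lie 4.6 kcal/mol apart; the class's median added gives a sum of 13.8 kcal/mol, 1.3 kcal/mol away: within the allowance. This step belongs to the 146 steps counted.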